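The groups on the reacting carbons can be read directly from the drawn reaction, `COC(=O)[c:6]1c(=O)o[cH:1][cH:8][cH:5]1.C[C:3](F)=[CH2:2]>>COC(=O)[C@:6]12C(=O)O[C@H:1]([CH:8]=[CH:5]1)[C@:3](C)(F)[CH2:2]2`. As drawn, from left to right, this step is a Diels-Alder reaction of a 2-pyrone with an alkene. The six-membered ring of the pyrone contains C6, the lactone carbonyl carbon, the ring oxygen, C1, C8 and C5. C6 carries the methyl ester group and is also bonded to the lactone carbonyl carbon, so two carbonyl groups stand directly on this atom. C1, at the other end of the reacting carbon chain, carries one hydrogen and is bonded to the ring oxygen. C5 and C8 each carry one hydrogen and connect these two ends. As drawn with localised bonds, the ring has one double bond between C6 and C5 and another between C8 and C1. In the alkene, C2 is a terminal methylene carbon, while C3 carries a fluorine atom and a methyl group. Two bonds form: C6-C2 links the ester-bearing ring carbon to the methylene end, and C1-C3 links the oxygen-bearing ring carbon to the fluorinated carbon. C2-C3, C6-C5 and C8-C1 each drop to a single bond, and C5-C8 rises to a double bond. The product contains a new six-membered carbocycle made up of C6, C2, C3, C1, C8 and C5, with the lactone unit bridging C6 and C1. C6 now bears four carbon atoms, C1 bears hydrogen, oxygen and two carbon atoms, C3 bears fluorine and three carbon atoms, and C2 is a methylene group between C6 and C3. Barriers from the separated molecules, in electronic energy, in the gas phase, on geometries optimised at B3LYP-D3(BJ)/def2-SVP. This step's barrier is 18.0 kcal/mol at B3LYP-D3(BJ)/def2-SVP and 22.9 kcal/mol at B3LYP-D3(BJ)/def2-TZVP: it moves by +4.9 kcal/mol. Among the 180 steps of its class computed alike the median move is +4.8 kcal/mol; between +4.0 kcal/mol and +6.1 kcal/mol lie eight of ten: this step lies inside that span. The rule to carry over to a next step of this class computed alike: barrier at B3LYP-D3(BJ)/def2-SVP plus the class's median gives the barrier at B3LYP-D3(BJ)/def2-TZVP, within 1.3 kcal/mol for eight of ten or more of the steps counted. With nothing added this step's barriers at B3LYP-D3(BJ)/def2-SVP and at B3LYP-D3(BJ)/def2-TZVP lie 4.9 kcal/mol apart; the sum with the median, 22.8 kcal/mol, is 0.1 kcal/mol off, within the allowance. This step belongs to the 180 steps counted.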